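Groups at the reacting atoms, as drawn, in `C[C:3](CC(F)F)([CH3:8])[N+:6](C)(C)[O-:7]`: C3 carries N6, the methyl carbon C8, a second methyl group, and a methylene group leading on to a carbon with two fluorines and one hydrogen. N6 has the formal plus charge and two methyl groups of its own besides C3 and O7. O7 has the formal minus charge and is bonded to N6 alone, which makes the reactant an amine oxide. C8 is a plain methyl carbon, and H8 is one of its three hydrogens. The step as a whole is `C[C:3](CC(F)F)([CH3:8])[N+:6](C)(C)[O-:7]>>C[C:3](CC(F)F)=[CH2:8].C[N:6](C)[OH:7]`. As drawn, from left to right, this step is a Cope elimination. H8 passes from carbon to oxygen: H8-C8 breaks and H8-O7 forms. C3-N6 breaks, and the reactant comes apart into two molecules. C8-C3 rises to a double bond, which gives `C[C:3](CC(F)F)=[CH2:8]`, where C8 is now a terminal methylene end and C3 bears the methyl group and the fluorinated chain. The other product is `C[N:6](C)[OH:7]`, a neutral hydroxylamine with O7 now bearing the former H8 and N6 bearing a lone pair in place of C3. Both barriers are electronic energies in the gas phase, counted from the reactant at its lowest located minimum, on geometries from B3LYP-D3(BJ)/def2-SVP. At B3LYP-D3(BJ)/def2-SVP this step's barrier is 16.9 kcal/mol, at ωB97M-V/def2-TZVP 26.8 kcal/mol: a move by +9.9 kcal/mol. The moves of 81 steps computed alike in its class have the median +9.1 kcal/mol; eight of ten are found in the span from +4.9 kcal/mol to +12.0 kcal/mol: this step lies inside that span. The barrier at ωB97M-V/def2-TZVP of a next step computed alike is estimated by its barrier at B3LYP-D3(BJ)/def2-SVP with the class's median added, give or take 4.2 kcal/mol: eight of ten or more of the steps counted came within the allowance. Left as they are, this step's two barriers are 9.9 kcal/mol apart; the sum with the median, 26.0 kcal/mol, is 0.8 kcal/mol off, within the allowance. This step is itself among the 81 steps counted.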